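What the forecaster could see was the drawing of the step and the bonds that change; what it could not see was any number of the calculation. The step as drawn is `O[C@@H]([C@H]([N:3](CC=C(C)C)CCC[CH2:7][Br:2])C(=O)O)CC(O)=O>>O[C@H](CC(O)=O)[C@@H](C(=O)O)[N+:3]1(CC=C(C)C)[CH2:7]CCC1.[Br-:2]`.

Read left to right, the step is a cyclisation in which an amine drives out bromide from its own chain.

What do the structures show? In the reactant, N3 is a neutral amine nitrogen and C7 is the end of the four-carbon chain that carries Br2. Besides that chain, N3 carries an alkenyl group and a carbon that bears a carboxylic acid group. A hydroxyl group and a second carboxylic acid group stand on the same side of the molecule. N3-C7 forms and C7-Br2 breaks. The ring drawn in the product has five atoms, its nitrogen carries a positive charge, and bromide stands apart as an anion.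

What barrier should such a step have? The forecaster pictured N3 attacking C7 from the back. It reasoned that a neutral molecule turning into an ion pair would have to build up charge separation, and it thought that this would raise the barrier. The forecaster argued that the carboxylic acid next to the nitrogen would weaken it as a nucleophile. It reasoned that the two acid groups and the hydroxyl group could stabilize the departing bromide. The forecaster judged that the positive nitrogen would attract the bromide as well. It thought that a contact to the amine nitrogen in the reactant would have to be given up, and that this would offset part of the gain. The forecaster concluded that the barrier would come out below that of a bare amine with no donors.

What should the two changing bonds look like? The forecaster expected a rather late transition state, with C7-Br2 well stretched and N3-C7 largely formed.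

The height of the barrier is the next question.

The source of both geometries and energies is a neural network potential, OrbMol v2. Barriers count from the minimum on the reactant side, in gas-phase electronic energy, except where stated. The calculation arrives at a barrier that comes to 29.7 kcal/mol. The blind forecast of 21.0 kcal/mol for the barrier ended up 8.7 kcal/mol too low. For the energy balance of the step, the computed value is a reaction energy of 2.4 kcal/mol between the path's two minima, the products lying together as an ion pair. The path started from a single initial conformer.

How far have the two bonds come at the saddle point? GFN2-xTB provided the bond orders, of Wiberg's kind. The computed structure carries N3-C7 with a bond order of 0.37 in the transition state, next to C7-Br2 with a bond order of 0.50.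

What are the lengths of the new bond? The optimised structures have N3-C7 of length 1.52 Å at the product end and an N3-C7 distance of 1.99 Å at the saddle. The guess of 2.10 Å for N3-C7 proved 0.11 Å too long.

The bond to bromine remains. Here the computation finds C7-Br2 at 1.95 Å at the reactant end, beside C7-Br2 of length 2.57 Å in the transition state. The guess of 2.55 Å for C7-Br2 came out 0.02 Å too short. The potential mimics ωB97M-V with def2-TZVPD. The reaction energy is uphill only because nothing solvates the ions in the gas phase: in a polar solvent such a ring closure runs downhill, to the ammonium salt.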